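Reading `C[Si](C)(C)O[C:2](=[CH2:4])[CH2:5][O:1][S@:7](C)=O>>C[Si](C)(C)O[C:2]([CH2:4][S@@:7](C)(=O)=[O:1])=[CH2:5]`, the bond to make is C4-S7 and the bond to break is C5-O1. As drawn, from left to right, this step is a [2,3] rearrangement of an allyl sulfinate to an allyl sulfone. The starting molecule is built on a chain of three carbons with C2 at its centre. C2 carries a trimethylsilyloxy group and is joined by a double bond to C4, a methylene end with nothing else on it. The other neighbour of C2 is C5, a methylene group tied to O1. O1 links C5 to S7, and S7 carries a methyl group and a second oxygen held by a double bond. S7 keeps O1 in this step, and its new partner is C4, at the other end of the chain. The reacting atoms form a ring of five atoms at the saddle point. In the product, C4 is a methylene group bonded to S7, and C2-C4 drops to a single bond. C2-C5 rises to a double bond, with C5 as the new methylene end. O1-S7 rises to a double bond, and S7 now bears two doubly bonded oxygens, a methyl group and C4. Barriers from the reactant at its lowest located minimum, in electronic energy, in the gas phase, on geometries optimised at B3LYP-D3(BJ)/def2-SVP. This step's barrier reads 42.8 kcal/mol at M06-2X/def2-TZVP and 41.4 kcal/mol at ωB97M-V/def2-TZVP, a move by -1.4 kcal/mol. Of its class 38 steps are computed alike: for them that move has a median of -1.4 kcal/mol, and eight of ten lie between -1.8 kcal/mol and -1.1 kcal/mol: this step lies inside that span. An estimate for a next step of the class computed alike: its barrier at M06-2X/def2-TZVP and the class's median on top, 0.4 kcal/mol either way, for the barrier at ωB97M-V/def2-TZVP; eight of ten or more of the counted steps bear that out. With nothing added this step's barriers at M06-2X/def2-TZVP and at ωB97M-V/def2-TZVP lie 1.4 kcal/mol apart; once the median is added the distance is 0.0 kcal/mol (the sum: 41.4 kcal/mol): within the allowance. The 38 steps counted do not include this step.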